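`CC(C)(C(=O)C(F)(F)F)[C:1]#[CH:6].C[S:3][OH:8]>>CC(C)(C(=O)C(F)(F)F)[C:1](=[CH2:6])[S@:3](C)=[O:8]`

`CC(C)(c1cccc(Cl)c1)[C:1]#[CH:6].C[S:3][OH:8]>>CC(C)(c1cccc(Cl)c1)[C:1](=[CH2:6])[S@@:3](C)=[O:8]`

Read from left to right, both reactions drawn here are of one class: each is a syn addition of a sulfenic acid to an alkyne over five centres, giving the vinyl sulfoxide.

In the trifluoroacetyl member and the 3-chlorophenyl member alike, the partner is the same sulfenic acid: S3 carries a methyl group and a hydroxyl group made up of O8 and H8. The alkyne is terminal in each case, with C6 as its end carbon, which bears a hydrogen atom, and C1 as its inner carbon. C1 is bonded to a quaternary carbon that also carries two methyl groups. Two bonds form, C6-H8 and C1-S3, and one breaks, O8-H8. H8 thus passes from O8 to C6, while S3 attaches to C1. The carbon-carbon triple bond of the alkyne is drawn as a double bond in the product.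

The one group that differs stands on the quaternary carbon. In the trifluoroacetyl member it is a carbonyl carbon bearing a trifluoromethyl group; in the 3-chlorophenyl member it is a benzene ring with a chlorine atom meta to the point of attachment. This group sits on neither a reacting atom nor a bond that forms or breaks: the quaternary carbon lies between it and C1, and C6 is further off still. Each product has a terminal methylene unit at C6, and C1 bears the sulfoxide sulfur S3, which keeps its methyl group and is drawn doubly bonded to O8.

All barriers here are electronic energies from one level, B3LYP-D3(BJ)/def2-SVP; no structure is optimised anew in the solvent model: the geometries are the gas-phase ones; both members' barriers are counted from the separated molecules; which barrier is the lower is said only for gaps over 1.0 kcal/mol. In the gas phase, the trifluoroacetyl member has a barrier of 3.6 kcal/mol and the 3-chlorophenyl member one of 3.2 kcal/mol, a gap of 0.4 kcal/mol: too close to call. For the trifluoroacetyl member the barrier in a conductor-like polarizable continuum model of acetonitrile is 7.7 kcal/mol, for the 3-chlorophenyl member it is 6.5 kcal/mol; the 3-chlorophenyl member's is the lower by 1.2 kcal/mol. From the gas phase to the conductor-like model of acetonitrile the trifluoroacetyl member's barrier moves by +4.1 kcal/mol and the 3-chlorophenyl member's by +3.3 kcal/mol; taken as the 3-chlorophenyl member's barrier less the trifluoroacetyl member's, the gap is -0.4 kcal/mol in the gas phase and -1.2 kcal/mol in the conductor-like model of acetonitrile, a move of 0.8 kcal/mol. For the 212 pairs counted in this class, which 169 reactions make up, by size, the median move is 2.8 kcal/mol for a barrier and 0.3 kcal/mol for a gap, and eight gaps of ten move by 0.8 kcal/mol or less; where the gap is called in the gas phase, in 99 pairs, the order holds in the conductor-like model of acetonitrile in 84, turns in none and is too close to call in 15; the count takes in this pair too. Turning to a further pair of the class, carry the gap over from the gas phase to the conductor-like model of acetonitrile unchanged and allow 0.8 kcal/mol, which covers eight cases of ten; a single barrier is another matter: its median move, 2.8 kcal/mol, is at least twice the gap's, 0.3 kcal/mol; these numbers are on the change of medium alone, not on how true the continuum model is. For this pair the gap's move is 0.8 kcal/mol: within the 0.8 kcal/mol that covers eight cases of ten; in the gas phase the two are too close to call; in the conductor-like model of acetonitrile the 3-chlorophenyl member has the lower barrier.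

How often such an estimate holds was counted on some computed cases of the class; for further cases it may hold less often.

B3LYP-D3(BJ)/def2-SVP puts the gas-phase barriers too low: on the same geometries ωB97M-V/def2-TZVP gives 10.7 kcal/mol for the trifluoroacetyl member and 9.5 kcal/mol for the 3-chlorophenyl member.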